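Question: how high is the barrier of the step below, when one and the same saddle point can be quoted as several different numbers?

In the reaction as drawn, `C[Si](C)(C)C[N:4]=[N+:8]=[N-:1].FC(F)(F)[C:2]#[N:6]>>C[Si](C)(C)C[n:4]1[n:8][n:1][n:6][c:2]1C(F)(F)F`, a trimethylsilylmethyl group sits on N4 of the azide and a trifluoromethyl group sits on C2 of the nitrile. N4 is joined to N8, and N8 to the terminal N1, while C2 is triply bonded to N6. Two bonds must form, N4-C2 and N1-N6. The product carries a five-membered ring of four nitrogen atoms and one carbon atom.

As drawn, from left to right, this step is a 1,3-dipolar cycloaddition of an organic azide to a nitrile.

Two things are open. Which kind of energy does a quoted barrier belong to, and from which starting point is it counted?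

Energies are given in electronic energy at ωB97M-V/def2-TZVP//B3LYP-D3(BJ)/def2-SVP in the gas phase, unless something else is named, and a barrier is counted from the separated molecules. On that footing the calculation gives the step a barrier of 16.0 kcal/mol in electronic energy above the separated molecules at ωB97M-V/def2-TZVP//B3LYP-D3(BJ)/def2-SVP in the gas phase.

What does the next kind of energy bring? Zero-point energy is the vibrational energy that a molecule keeps even in its lowest vibrational state. Once this term is included, the step shows a barrier of 16.8 kcal/mol in electronic energy with zero-point energy above the separated molecules at ωB97M-V/def2-TZVP//B3LYP-D3(BJ)/def2-SVP in the gas phase. Going from electronic energy to electronic energy with zero-point energy at B3LYP-D3(BJ)/def2-SVP in the gas phase moves the barrier, counted from the separated molecules, by 0.8 kcal/mol, which counts as about the same.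

Enthalpy is the next kind, and the computed saddle point stands at a barrier of 16.4 kcal/mol in enthalpy above the separated molecules at ωB97M-V/def2-TZVP//B3LYP-D3(BJ)/def2-SVP in the gas phase. Going from electronic energy to enthalpy at B3LYP-D3(BJ)/def2-SVP in the gas phase moves the barrier, counted from the separated molecules, by 0.4 kcal/mol, which counts as about the same.

And free energy? The step now has a barrier of 28.4 kcal/mol in free energy (harmonic, 1 atm) above the separated molecules at ωB97M-V/def2-TZVP//B3LYP-D3(BJ)/def2-SVP in the gas phase. Going from electronic energy to free energy (harmonic, 1 atm) at B3LYP-D3(BJ)/def2-SVP in the gas phase raises the barrier, counted from the separated molecules, by 12.4 kcal/mol.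

How are the low modes treated? The alternative treatment yields a barrier of 29.7 kcal/mol in free energy (low modes after Grimme, 1 atm) above the separated molecules at ωB97M-V/def2-TZVP//B3LYP-D3(BJ)/def2-SVP in the gas phase. Going from electronic energy to free energy (low modes after Grimme, 1 atm) at B3LYP-D3(BJ)/def2-SVP in the gas phase raises the barrier, counted from the separated molecules, by 13.7 kcal/mol.

The standard state remains to be looked at. With harmonic modes the same saddle point carries a barrier of 26.5 kcal/mol in free energy (harmonic, 1 M) above the separated molecules at ωB97M-V/def2-TZVP//B3LYP-D3(BJ)/def2-SVP in the gas phase. With the alternative treatment of the low modes it carries a barrier of 27.8 kcal/mol in free energy (low modes after Grimme, 1 M) above the separated molecules at ωB97M-V/def2-TZVP//B3LYP-D3(BJ)/def2-SVP in the gas phase.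

What happens when the count starts from the complex of the two partners? The calculation then arrives at a barrier of 20.4 kcal/mol in electronic energy above the complex of the two partners at ωB97M-V/def2-TZVP//B3LYP-D3(BJ)/def2-SVP in the gas phase. In free energy the same starting point gives a barrier of 22.9 kcal/mol in free energy (harmonic, 1 M) above the complex of the two partners at ωB97M-V/def2-TZVP//B3LYP-D3(BJ)/def2-SVP in the gas phase.

How far apart do the two starting points lie? One further comparison answers this.

Counted from the complex of the two partners the barrier in electronic energy at B3LYP-D3(BJ)/def2-SVP in the gas phase is 6.5 kcal/mol higher than counted from the separated molecules. Keep basis-set superposition in mind: with a double-zeta basis, partners that sit close use each other's basis functions, so the complex and the saddle point both come out a few kcal/mol too low relative to the separated molecules.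

Where does the step lead? The step shows a reaction energy of -35.8 kcal/mol in electronic energy between the minima at the two ends of the path at B3LYP-D3(BJ)/def2-SVP in the gas phase. It has a reaction energy of -39.6 kcal/mol in electronic energy between the minima at the two ends of the path at ωB97M-V/def2-TZVP//B3LYP-D3(BJ)/def2-SVP in the gas phase.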